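`Br[C:2]([CH:5]=[CH2:4])=[CH2:7].CO/[CH:1]=[CH:9]/C#N>>CO[C@H:1]1[CH2:4][CH:5]=[C:2](Br)[CH2:7][C@@H:9]1C#N`

`C[C:2]([CH:5]=[CH2:4])=[CH2:7].CO/[CH:1]=[CH:9]/C#N>>CO[C@@H:1]1[CH2:4][CH:5]=[C:2](C)[CH2:7][C@H:9]1C#N`

Read from left to right, both reactions drawn here are of one class: each is a Diels-Alder reaction.

The single change between the two structures sits on C2 of the diene: the bromo member has a bromine atom there, the methyl member a methyl group. The diene is a chain of four carbons, C7, C2, C5 and C4, with its double bonds at C2-C7 and C4-C5. The partner is one and the same alkene in both reactions: C1 carries a methoxy group, C9 carries a cyano group, and a double bond joins the two carbons. For both members, two bonds form: C4-C1 and C7-C9. No bond breaks as drawn. C1-C9 drops to a single bond, C2-C7 and C4-C5 each drop to a single bond, and C5-C2 rises to a double bond. The changed group therefore stands on an atom that forms neither new bond, directly next to C7, which forms one of them. Each product is a ring of six carbons, C1, C4, C5, C2, C7 and C9, with its double bond at C5-C2. The bromine or methyl stays on C2, at one end of that double bond, with the methoxy group on C1 and the cyano group on the neighbouring ring atom, C9.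

The energies in both media rest on the geometries optimised in the gas phase; a barrier means, for both members, the height above the separated molecules; electronic energy and the level B3LYP-D3(BJ)/def2-SVP apply to every barrier here; no lower barrier is named where the two lie within 1.0 kcal/mol.

For the bromo member the barrier in the gas phase is 19.9 kcal/mol, for the methyl member it is 21.0 kcal/mol; the gap is 1.1 kcal/mol, and the lower barrier is the bromo member's.

In a conductor-like polarizable continuum model of toluene one finds a barrier of 20.1 kcal/mol for the bromo member and of 21.7 kcal/mol for the methyl member, a gap of 1.6 kcal/mol with the bromo member as the lower.

The bromo member's barrier moves by +0.2 kcal/mol from the gas phase to the conductor-like model of toluene, the methyl member's by +0.7 kcal/mol; the methyl member's barrier less the bromo member's makes a gap of +1.1 kcal/mol before the change and of +1.6 kcal/mol after, a move of 0.5 kcal/mol.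

Across 3,493 counted pairs of 3,736 reactions in this class, a single barrier moves by a median of 0.4 kcal/mol, the gap of a pair by a median of 0.2 kcal/mol, signs left aside; eight of ten gaps stay within 0.5 kcal/mol; where the gap is called in the gas phase, in 2,041 pairs, the order holds in the conductor-like model of toluene in 1,891, turns in none and is too close to call in 150; this pair is among those counted.

As for a further pair of this class, the gap in the conductor-like model of toluene is estimated as the gap in the gas phase, plus or minus 0.5 kcal/mol in eight cases of ten; the barriers themselves move at least twice as far: 0.4 kcal/mol in the median against 0.2 kcal/mol; these numbers leave aside how near the continuum model comes to the truth.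

For this pair the gap's move is 0.5 kcal/mol: within the 0.5 kcal/mol that covers eight cases of ten; the order of the two holds, with the bromo member the lower in the gas phase as in the conductor-like model of toluene.

How often such an estimate holds was counted on some computed cases of the class; for further cases it may hold less often.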